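`Cl[C:9]#[N+:3][O-:7].C[C:6](c1ncco1)=[O:2]`

Notes to self on this pair. One swap and nothing else: the group on C9 of the three-atom molecule is chlorine in `[O-][N+]#CCl` and hydrogen in `C#[N+][O-]`. The other molecule is the same ketone in both reactions, `C[C:6](=[O:2])c1ncco1`, where C6 carries a methyl group, a five-membered ring with one ring oxygen and one ring nitrogen, and the carbonyl oxygen O2.

The chloro reaction as drawn, labels on: `Cl[C:9]#[N+:3][O-:7].C[C:6](c1ncco1)=[O:2]>>C[C@:6]1(c2ncco2)[O:7][N:3]=[C:9](Cl)[O:2]1`. Reading it atom by atom: the three-atom molecule has C9 triply bonded to N3, a formal plus on N3 and a formal minus on O7. Two bonds form, C9-O2 and O7-C6. C9-N3 is drawn triple on the left and double on the right, and O2-C6 drops to a single bond. The new ring has five atoms: C9, N3, O7, C6 and O2. The varied group sits directly on C9, an atom that gains a bond, and it stays there in the product.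

Open points. What does the swap do to the barrier? What do the two transition states look like, bond by bond? Where does each reaction end?

Barrier first. What follows is electronic energy at ωB97M-V/def2-TZVP on geometries from B3LYP-D3(BJ)/def2-SVP in the gas phase wherever nothing else is named, with each barrier counted from the separated molecules. On that footing, going from the hydrogen member to the chloro member lowers the barrier in electronic energy above the separated molecules at ωB97M-V/def2-TZVP//B3LYP-D3(BJ)/def2-SVP in the gas phase by 6.0 kcal/mol, from 15.8 kcal/mol to 9.8 kcal/mol.

Now the transition states. Bond orders are Wiberg bond orders in the IAO basis and charges are IAO charges, at B3LYP-D3(BJ)/def2-SVP. As for position along the path, the transition state is early in both members. Start with C9-O2, the new bond at the atom carrying the swapped group, then O7-C6. How far has each new bond come, and what charge sits on O7, O2 and C6? The two members are about the same in the share of its change in bond order that C9-O2 has made, the share of its change in bond order that O7-C6 has made, the charge on O7, the charge on O2 and the charge on C6, all at the transition state.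

That leaves the atom with the swapped group. On C9 itself, the charge on C9 at the transition state of the chloro member, 0.07 e, is more positive than that at the transition state of the hydrogen member, 0.01 e.

Next, the end of the step, with the ring closed in both members. The reaction energy in electronic energy between the separate, relaxed molecules of the two sides at ωB97M-V/def2-TZVP//B3LYP-D3(BJ)/def2-SVP in the gas phase for the chloro member, -44.8 kcal/mol, is lower than that for the hydrogen member, -35.8 kcal/mol.

One more look at the two barriers, on the geometries alone: the barrier in electronic energy above the separated molecules at B3LYP-D3(BJ)/def2-SVP in the gas phase for the hydrogen member, 12.6 kcal/mol, is higher than that for the chloro member, 6.8 kcal/mol.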